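`c1ccc([C:2]2=[C:10](C3CCC3)[C:6](=[O:3])[C:5](=[O:1])[O:7]2)cc1>>[O+:1]#[C-:5].c1ccc([C:2](=[O:7])[C:10](C2CCC2)=[C:6]=[O:3])cc1`

`Br[C:10]1=[C:2](c2ccccc2)[O:7][C:5](=[O:1])[C:6]1=[O:3]>>[O+:1]#[C-:5].Br[C:10]([C:2](c1ccccc1)=[O:7])=[C:6]=[O:3]`

The two reactions shown share their class: either one, taken from left to right as drawn, is a loss of carbon monoxide from a furan-2,3-dione to an alpha-oxoketene.

Common ground: the cyclobutyl member and the bromo member each start from one molecule with a five-membered ring and each end as two molecules. Ring atoms in sequence: O7, C2, C10, C6, C5, with C5 closing back onto O7. C2 carries the phenyl group and has a double bond to C10; C6 has the carbonyl oxygen O3, and C5 has the carbonyl oxygen O1. On the right-hand side, C5 and O1 stand alone as carbon monoxide. The other molecule is an open chain: phenyl and O7 on C2, C2 joined to C10, C10 joined to C6, O3 on C6.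

Gone on the right-hand side: O7-C5 and C5-C6, the two bonds that break, and with them the ring. No atom pair is bonded on the right-hand side that is unbonded on the left-hand side. The new features are bond multiplicities: O7-C2 rises to a double bond, C6-C10 rises to a double bond, and C5-O1 is drawn triple where it was double. C10-C2 drops to a single bond.

The changed group: a cyclobutyl ring, attached through one of its carbons, in the cyclobutyl member; a bromine atom in the bromo member. On each side it stands on C10, directly on an atom whose bonds change, namely C10-C2 and C6-C10. Of the broken bonds, C5-C6 sits on C6, next to C10, and O7-C5 sits on O7, two bonds from C10 by way of C2.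

Right-hand side less left-hand side, taken between the separate, relaxed molecules of the two sides: that is either member's reaction energy; only the level changes; the reaction energies stay electronic and in the gas phase; lower means more negative or less positive, and a lower member is named only where the two differ by more than 1.0 kcal/mol; the four numbers rest on the structures optimised at B3LYP-D3(BJ)/def2-SVP.

At B3LYP-D3(BJ)/def2-SVP the reaction energy of the cyclobutyl member is 24.0 kcal/mol and that of the bromo member 26.4 kcal/mol: a difference of 2.4 kcal/mol, and the cyclobutyl member lies lower.

For the reaction energy at B3LYP-D3(BJ)/def2-TZVP the calculation returns 16.6 kcal/mol for the cyclobutyl member and 19.0 kcal/mol for the bromo member; the difference comes to 2.4 kcal/mol, and the lower value belongs to the cyclobutyl member.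

Run the bromo member's reaction forwards and the cyclobutyl member's backwards, on paper: the energy of that exchange is the bromo member's reaction energy less the cyclobutyl member's.

Putting B3LYP-D3(BJ)/def2-TZVP in place of B3LYP-D3(BJ)/def2-SVP shifts the cyclobutyl member's reaction energy by -7.4 kcal/mol and the bromo member's by -7.4 kcal/mol; the difference is +2.4 kcal/mol both times: unchanged to the tenth.

In this class, where 345 pairs of 238 reactions are counted, by size, reaction energies shift by 6.5 kcal/mol in the median and differences change by 0.3 kcal/mol; eight in ten differences change by no more than 0.7 kcal/mol; a lower member can be named at B3LYP-D3(BJ)/def2-SVP in 200 pairs: at B3LYP-D3(BJ)/def2-TZVP the same member is lower in 190, the other in none, and the call is too close in 10; that count includes this pair.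

For a pair of the class that was not counted, the difference at B3LYP-D3(BJ)/def2-SVP serves as the estimate at B3LYP-D3(BJ)/def2-TZVP, to within 0.7 kcal/mol eight times out of ten; in 190 of the 200 ranked pairs the lower member stays the same; the 0.3 kcal/mol of a difference compares with 6.5 kcal/mol for a reaction energy on its own: at least double; the counts compare one setting with the other and give no verdict on either level.

The rule holds exactly here: the difference is the same to the tenth at both settings; the ranking is the same both times: the cyclobutyl member lies lower at B3LYP-D3(BJ)/def2-SVP and at B3LYP-D3(BJ)/def2-TZVP.

How often such an estimate holds was counted on some computed cases of the class; for further cases it may hold less often.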